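Take this step with me, and read it the way you would read it off the board: `FC(F)(F)[C:6]([CH:8]=[CH2:9])=[CH2:4].CN(C)C(=O)[C:1]#[CH:5]>>CN(C)C(=O)[C:1]1=[CH:5][CH2:9][CH:8]=[C:6](C(F)(F)F)[CH2:4]1`. The forecaster thought that the amide group would make the alkyne the electron-poor partner. Before we follow that thought, what exactly is drawn? Partner A is `[CH2:9]=[CH:8][C:6](=[CH2:4])C(F)(F)F`, which bears C4, C6, C8 and C9, and partner B is `[CH:5]#[C:1]C(=O)N(C)C`, which bears C1 and C5. The trifluoromethyl group sits on C6 and the dimethylamide group sits on C1. Two bonds form, C9-C5 and C4-C1, so a six-membered ring closes. In that ring C8-C6 rises to a double bond, while C9-C8 and C6-C4 drop to single bonds and C5-C1 drops from a triple to a double bond.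

The step drawn here, read from left to right, is a Diels-Alder reaction with an alkyne as the dienophile.

Turning an acyl group about its bond to the alkyne carbon can give more than one saddle point, and only one of them is given here, so its barrier is not shown to be the lowest; a check of eight reactions of amide, aldehyde, trifluoromethyl ketone and diester alkynes (b3lyp-d3bj with def2-svp, up to five starts each) found two to four, the two lowest about the same in height on six, close on two.

Now go back to the forecaster and ask how high the barrier should be. The forecaster judged the alkyne to be modestly activated. It reasoned that the trifluoromethyl group on C6 would withdraw density from the diene and dull it as a donor. The forecaster thought that this would raise the barrier. It also judged that the orientation drawn would be less favoured by the polarization than the alternative one. The forecaster concluded that a deactivated diene meeting such an alkyne would need a fairly demanding climb.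

What about the two new bonds? The forecaster reasoned that C5 would be the more electrophilic alkyne carbon. It expected C9-C5 to be the shorter forming bond and C4-C1 to be the longer one. And the look of the saddle point as a whole? The forecaster pictured a ring only partly built and concluded that the transition state would be central.

Now you can open the calculation, and you start with the path itself. The path runs in one stage. Its saddle point carries a single imaginary frequency of 468i cm-1.

How long are the forming bonds there? The optimised structure has C9-C5 measuring 2.21 Å at the transition state. The forecast of 2.16 Å for C9-C5 was 0.05 Å too short, which counts as a hit. The other forming bond appears as C4-C1 measuring 2.35 Å. The forecast of 2.38 Å for C4-C1 was 0.03 Å too long, which counts as a hit. For comparison, look at where these bonds end up: the path closes with C9-C5 measuring 1.50 Å at the product end of the path and C4-C1 measuring 1.51 Å.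

How far have the bonds come? You need one definition for that question: the bond orders are of Wiberg's kind, in the IAO basis and the charges are IAO charges, at B3LYP-D3(BJ)/def2-SVP. The saddle point carries a C9-C5 bond order of 0.33 at the transition state and a C4-C1 bond order of 0.25. C9-C5 has made 32% of its change in bond order, and C4-C1 has made 25% of its change in bond order. On average the two forming bonds stand at 29% of their change in bond order. The blind forecast that the transition state would be central does not hold: the saddle point is early.

And the bonds of the old frame? The same structure shows a C8-C6 bond order of 1.28 at the transition state, a C9-C8 bond order of 1.56 and a C6-C4 bond order of 1.57. The alkyne keeps a C5-C1 bond order of 2.49.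

How much charge has crossed between the molecules at this point? Partner A has given up 0.05 e of charge at the transition state, and partner B has taken up 0.05 e of charge at the transition state. Which pair of frontier orbitals lies closer? The gap from the HOMO of partner A to the LUMO of partner B at B3LYP-D3(BJ)/def2-SVP, 6.3 eV, is larger than the gap from the HOMO of partner B to the LUMO of partner A at B3LYP-D3(BJ)/def2-SVP, 5.3 eV.

That leaves the energies, and you first need to fix what they mean: unless something else is named, an energy here is an electronic energy at M06-2X/def2-TZVP on geometries from B3LYP-D3(BJ)/def2-SVP in the gas phase and a barrier is counted from the separated molecules. From one end of the step to the other, the calculation has a reaction energy that comes to -65.1 kcal/mol between the separate, relaxed molecules of the two sides, in electronic energy at M06-2X/def2-TZVP//B3LYP-D3(BJ)/def2-SVP in the gas phase. What goes into the climb to the saddle point? The 14.4 kcal/mol of electronic energy to distort partner A, the 9.8 kcal/mol of electronic energy to distort partner B and the electronic interaction energy of -14.8 kcal/mol between them add up to the barrier of 9.4 kcal/mol in electronic energy above the separated molecules at B3LYP-D3(BJ)/def2-SVP in the gas phase. So how high is the barrier that the class has been waiting for? The answer is a 15.6 kcal/mol barrier above the separated molecules, in electronic energy at M06-2X/def2-TZVP//B3LYP-D3(BJ)/def2-SVP in the gas phase. The blind forecast of 25.0 kcal/mol for the barrier in electronic energy above the separated molecules at M06-2X/def2-TZVP//B3LYP-D3(BJ)/def2-SVP in the gas phase was 9.4 kcal/mol too high.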